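Start with what the drawing shows. In `C[N+:4](N)(/C=[C-:5]/N)[CH3:2]` the nitrogen N4 carries a formal positive charge and four substituents: two methyl groups, one of them C2, an amino group, and a vinyl carbon. That vinyl carbon is doubly bonded to C5, which bears the formal negative charge and an amino group of its own. C5 and N4 are thus separated by a single carbon atom. In the product `C[N:4](N)/C=[C:5](/N)[CH3:2]` both formal charges are gone, N4 keeps three substituents, and the methyl carbon C2 sits on C5.

What has to happen to get from one drawing to the other? C2-N4 breaks and C2-C5 forms, in the same step. The methyl group travels across the intervening vinyl carbon, and at the saddle point the reacting atoms form a ring of four atoms.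

How high is the climb over such a saddle point? A number means something only once its convention is fixed: energies are given in electronic energy at B3LYP-D3(BJ)/def2-SVP in the gas phase, unless something else is named, and a barrier is counted from the minimum at the reactant end of the path. The geometry's own level comes to the front, and the calculation gives a 39.2 kcal/mol barrier in electronic energy above the minimum at the reactant end of the path at B3LYP-D3(BJ)/def2-SVP in the gas phase. What lies on the other side? There the calculation gives a reaction energy of -59.4 kcal/mol in electronic energy between the minima at the two ends of the path at B3LYP-D3(BJ)/def2-SVP in the gas phase.

A sceptic now asks how much of this belongs to the molecule and how much to the chosen level. What does the dispersion term contribute? With the term left out, the calculation gives a 39.1 kcal/mol barrier in electronic energy above the minimum at the reactant end of the path at B3LYP/def2-SVP//B3LYP-D3(BJ)/def2-SVP in the gas phase. Put as a difference, at B3LYP-D3(BJ)/def2-SVP, in electronic energy, the D3(BJ) dispersion term moves the barrier, counted from the minimum at the reactant end of the path, by 0.2 kcal/mol, which counts as about the same. For the energy between the end points, the same change yields a reaction energy of -60.8 kcal/mol in electronic energy between the minima at the two ends of the path at B3LYP/def2-SVP//B3LYP-D3(BJ)/def2-SVP in the gas phase.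

And what happens at the remaining level, applied to the same structures? The calculation gives a 44.9 kcal/mol barrier in electronic energy above the minimum at the reactant end of the path at ωB97M-V/def2-TZVP//B3LYP-D3(BJ)/def2-SVP in the gas phase. For the end points it gives a reaction energy of -57.3 kcal/mol in electronic energy between the minima at the two ends of the path at ωB97M-V/def2-TZVP//B3LYP-D3(BJ)/def2-SVP in the gas phase. As for the size of the move in the barrier, set against B3LYP-D3(BJ)/def2-SVP, ωB97M-V/def2-TZVP//B3LYP-D3(BJ)/def2-SVP raises the barrier, counted from the minimum at the reactant end of the path, by 5.7 kcal/mol, both in electronic energy in the gas phase.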